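A: Every bond stays in place across this step, and one drawing serves for both ends: `C(=O)(C)N1CCN(C(=O)C1(C)C)c1cc[cH:6][c:3]([c:4]1[CH3:9])-[c:2]1[cH:7]c(c2[n:5]1[n:10]cnc2N)Cl`

B: I read a benzene ring joined through C3 to C2 of a five-membered ring. That ring shares the bond from N5 to its neighbouring carbon with a six-membered ring, where N10 is bonded to N5.

A: The fused partner carries a chlorine on its five-membered ring and an amino group on its six-membered ring. The benzene ring carries a further six-membered ring, attached through a nitrogen at the carbon beside C4. That ring holds a carbonyl group, a pair of methyl groups on one carbon and an acetyl group on its far nitrogen.

B: And what moves in all this?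

A: What happens here is the passage of two linked aromatic rings through one plane.

B: All the numbers here share one origin. The energies and coordinates were taken from OrbMol v2, a neural network potential.

A: Now the atoms around the bond. Next to the axis, C7 bears a hydrogen, N5 belongs to a fused ring, C6 bears a hydrogen and C4 bears a methyl group.

B: Then H9 belongs to that methyl group, and N10 lies one bond beyond N5. Which atoms face each other at the crest? How far does the twist travel? How near do N10 and H6 come, and H7 and H9? What do the bond and the angle at C2 do?

A: At the top of the barrier N5 faces C6 and C7 faces C4. The twist about C2-C3 goes from about 50° through 3° at the top of the barrier to about 55°. The torsion N5-C2-C3-C4 is -176° at the top of the barrier.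

B: At the top of the barrier, where N5 meets C6, N10···H6 is down to 2.05 Å. At the top of the barrier, where C7 meets C4, H7···H9 is down to 1.95 Å.

A: C2-C3 is 1.47 Å in the starting form, 1.49 Å at the top of the barrier and 1.47 Å in the final form. The angle N5-C2-C3 reads 125° at the top of the barrier, against 123° in the starting form and 123° in the final form.

B: The potential imitates ωB97M-V in def2-TZVPD.

A: Now the energies, all on one footing. The scale is gas-phase electronic energy, from the starting minimum.

B: The forward passage carries a barrier of 7.4 kcal/mol. The path started from one starting conformer.

A: From the far side, the same crest costs 6.1 kcal/mol for the reverse step. Only this passage was computed, not the one that brings N5 past C4.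

B: The step ends 1.3 kcal/mol above its start.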